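Which bonds change in this step, and how high is its barrier?

The step as drawn is `CO[C:3]1=[CH:8][C@@H:2]([Si](C)(C)C)[C:7]1=O>>CO[C:3](/[CH:8]=[CH:2]/[Si](C)(C)C)=[C:7]=O`. On the left, C3 carries the methoxy group, C2 carries the trimethylsilyl group and one hydrogen, C8 carries one hydrogen, and C7 is the carbonyl carbon. The carbonyl carbon thus stands between the carbon with the silyl group and the carbon with the methoxy group. The ring of the drawn reactant has four atoms, all of them carbon: C3 is joined to C8 by a double bond, and C8 to C2, C2 to C7 and C7 to C3 by single bonds. C2 is the stereocentre of the reactant, and the drawn product has none. On the right no ring is left. C3 is joined to C7 by a double bond and to C8 by a single bond, C7 is the ketene carbon, and C8 is joined to C2 by a double bond, with the trimethylsilyl group drawn trans to C3.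

Setting the two sides against each other gives the answer to the first part. C7-C2 breaks, and the ring is lost. C7-C3 rises to a double bond. C8-C2 rises to a double bond. C3-C8 drops to a single bond. One bond breaks and none forms. Curved arrows run round the ring: the pair of C7-C2 goes to C8-C2, and the second pair of C3-C8 goes to C7-C3.

For the second part, the energies come in. Each number in a solvent rests on single points at the gas-phase geometries, in electronic energy at B3LYP-D3(BJ)/def2-SVP, and is set against the gas phase; the barrier is counted from the minimum at the reactant end of the path; up to 0.5 kcal/mol counts as about the same. For this ring opening the calculation finds a barrier of 29.2 kcal/mol in the gas phase. The saddle point links the ring on the left with the open chain on the right. In the conductor-like model acetonitrile raises the barrier by 0.7 kcal/mol and toluene raises it by 0.4 kcal/mol: the second counts as about the same as in the gas phase. In SMD acetonitrile raises the barrier by 0.9 kcal/mol and toluene raises it by 0.7 kcal/mol. The methoxy group on C3 and the trimethylsilyl group on C2 stay bonded to their carbons on both sides of the step. Which of the two continuum models is used, the conductor-like one or SMD, moves the barrier by no more than 0.5 kcal/mol for either solvent. The oxygen on C7 stays bonded to C7 on both sides as well. Charges are IAO charges. The labelled atoms are C2, C3, C7 and C8, the carbons of the drawn reactant's ring: C7-C2 breaks, C7-C3 and C8-C2 rise to double bonds, and C3-C8 drops to a single bond. The labelled atoms bear about as much charge, whatever its sign, at the transition state as at the reactant end of the path. In every 100 steps computed alike whose labelled atoms bear about as much charge, signs aside, at the transition state, acetonitrile in the conductor-like model lowers the barrier in 51, raises it in 16 and leaves it about the same in 33: this step belongs to the 16 with the higher barrier; in SMD acetonitrile raises this step's barrier.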